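`N#C[C:9]#[N+:7][O-:6].C[C:4](C)=[CH:2]C=O`

Let us draw the ring of atoms in which the bonds change. At the saddle point the reacting atoms close a ring of five: C9, N7 and O6 come from one molecule, C4 and C2 from the other. The three-atom partner is `N#C[C:9]#[N+:7][O-:6]`, with a cyano group on C9, a positive formal charge on N7 and a negative one on O6. The two-atom partner is `C[C:4](C)=[CH:2]C=O`, where C4 carries two methyl groups and C2 carries the aldehyde group and one hydrogen. With the labels in place the whole step is `N#C[C:9]#[N+:7][O-:6].C[C:4](C)=[CH:2]C=O>>C[C:4]1(C)[C:9](C#N)=[N:7][O:6][C@H:2]1C=O`.

Now we read the changes off the drawing. C9-C4 forms, and O6-C2 forms. C9-N7 is drawn triple at the start and double in `C[C:4]1(C)[C:9](C#N)=[N:7][O:6][C@H:2]1C=O`. C4-C2 drops to a single bond. In the product the cyano group still sits on C9, the two methyl groups on C4 and the aldehyde group on C2, which has become a stereocentre next to the ring oxygen. The calculation has the aldehyde group s-cis to the reacting C4-C2 double bond at the saddle point.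

The saddle point and the minima on both sides of it were optimised at B3LYP-D3(BJ)/def2-SVP; every other level we write on the board is a single point on those structures. Two questions are open. What does going from the geometries' own level to each of the others do to the barrier of this one step? And how high is the barrier at each of them?

Here we fix the convention: barriers are counted from the separated molecules; unless something else is named they are given in electronic energy, in the gas phase, at B3LYP-D3(BJ)/def2-SVP.

We take the shifts first, one level at a time, in the order in which we wrote the names. For the first of the other levels, set against B3LYP-D3(BJ)/def2-SVP, M06-2X/6-31G(d)//B3LYP-D3(BJ)/def2-SVP raises the barrier, counted from the separated molecules, by 2.6 kcal/mol, both in electronic energy in the gas phase. Next we keep the basis set of the geometries and change the rest of the name: set against B3LYP-D3(BJ)/def2-SVP, PBE0-D3(BJ)/def2-SVP//B3LYP-D3(BJ)/def2-SVP moves the barrier, counted from the separated molecules, by 0.4 kcal/mol, which counts as about the same, both in electronic energy in the gas phase. With the triple-zeta set under that same name, set against B3LYP-D3(BJ)/def2-SVP, PBE0-D3(BJ)/def2-TZVP//B3LYP-D3(BJ)/def2-SVP raises the barrier, counted from the separated molecules, by 1.9 kcal/mol, both in electronic energy in the gas phase. For the remaining level, set against B3LYP-D3(BJ)/def2-SVP, ωB97X-D/def2-SVP//B3LYP-D3(BJ)/def2-SVP raises the barrier, counted from the separated molecules, by 3.6 kcal/mol, both in electronic energy in the gas phase.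

Now the heights themselves, in the same order across the board: keeping the structures of the saddle point and of the minima on both sides as B3LYP-D3(BJ)/def2-SVP gave them, the barrier in electronic energy above the separated molecules in the gas phase is 10.9 kcal/mol at B3LYP-D3(BJ)/def2-SVP, 13.5 kcal/mol at M06-2X/6-31G(d), 11.3 kcal/mol at PBE0-D3(BJ)/def2-SVP, 12.8 kcal/mol at PBE0-D3(BJ)/def2-TZVP and 14.6 kcal/mol at ωB97X-D/def2-SVP.

The reaction energies get a corner of their own. At the level of the geometries the computed value is a reaction energy of -34.4 kcal/mol in electronic energy between the separate, relaxed molecules of the two sides at B3LYP-D3(BJ)/def2-SVP in the gas phase. The first single point yields a reaction energy of -49.1 kcal/mol in electronic energy between the separate, relaxed molecules of the two sides at M06-2X/6-31G(d)//B3LYP-D3(BJ)/def2-SVP in the gas phase. Then we write a reaction energy of -41.2 kcal/mol in electronic energy between the separate, relaxed molecules of the two sides at PBE0-D3(BJ)/def2-SVP//B3LYP-D3(BJ)/def2-SVP in the gas phase. Beside it stands a reaction energy of -40.7 kcal/mol in electronic energy between the separate, relaxed molecules of the two sides at PBE0-D3(BJ)/def2-TZVP//B3LYP-D3(BJ)/def2-SVP in the gas phase. The remaining entry is a reaction energy of -43.7 kcal/mol in electronic energy between the separate, relaxed molecules of the two sides at ωB97X-D/def2-SVP//B3LYP-D3(BJ)/def2-SVP in the gas phase.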